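Start with the drawing: `C[C:3]#[N+:8][CH-:5]/[C:9](C)=[N:4]/c1ccco1>>C[c:3]1[n:8][cH:5][c:9](C)[n:4]1-c1ccco1`. C3 carries a methyl group and is joined by a triple bond to N8, which bears a formal positive charge. N8 is bound to C5, a carbon with one hydrogen and a formal negative charge. C5 is bound to C9, which has a second methyl group and a double bond to N4. N4 carries a furan ring, attached through the ring carbon next to the ring oxygen. The new bond is C3-N4, between the methyl-bearing carbon at one end of the chain and the furan-bearing nitrogen at the other. The product is drawn with a five-membered ring holding two nitrogens.

As drawn, from left to right, this step is a ring closure of a C-imidoyl nitrile ylide to an imidazole.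

What has to be known before anyone quotes a barrier for this closure? How high is it, and in which kind of energy? Counted from which point, at which level, in which medium? One saddle point can carry several correct numbers, and each question needs its own answer.

Unless something else is named, an energy here is an electronic energy at ωB97M-V/def2-TZVP on geometries from B3LYP-D3(BJ)/def2-SVP in the gas phase, and a barrier is counted from the minimum at the reactant end of the path. On that footing the closure faces a barrier of 1.0 kcal/mol in electronic energy above the minimum at the reactant end of the path at ωB97M-V/def2-TZVP//B3LYP-D3(BJ)/def2-SVP in the gas phase.

What becomes of that figure once vibrations enter? The step shows a barrier of 0.8 kcal/mol in electronic energy with zero-point energy above the minimum at the reactant end of the path at ωB97M-V/def2-TZVP//B3LYP-D3(BJ)/def2-SVP in the gas phase. The next term is the heat taken up at constant pressure on the way from the starting structure to the saddle point. For this closure the calculation has a barrier of 0.3 kcal/mol in enthalpy above the minimum at the reactant end of the path at ωB97M-V/def2-TZVP//B3LYP-D3(BJ)/def2-SVP in the gas phase. And the free energy? The harmonic treatment brings a barrier of 1.5 kcal/mol in free energy (harmonic, 1 atm) above the minimum at the reactant end of the path at ωB97M-V/def2-TZVP//B3LYP-D3(BJ)/def2-SVP in the gas phase. Does the handling of the low modes change the answer? The computed figure is a barrier of 1.3 kcal/mol in free energy (low modes after Grimme, 1 atm) above the minimum at the reactant end of the path at ωB97M-V/def2-TZVP//B3LYP-D3(BJ)/def2-SVP in the gas phase. What of the standard state? Here the closure has a barrier of 1.5 kcal/mol in free energy (harmonic, 1 M) above the minimum at the reactant end of the path at ωB97M-V/def2-TZVP//B3LYP-D3(BJ)/def2-SVP in the gas phase, and beside it stands a barrier of 1.3 kcal/mol in free energy (low modes after Grimme, 1 M) above the minimum at the reactant end of the path at ωB97M-V/def2-TZVP//B3LYP-D3(BJ)/def2-SVP in the gas phase.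

Does all of this hang on the method? On the geometries optimised at B3LYP-D3(BJ)/def2-SVP, the saddle point's and those of the minima on both sides, the barrier in electronic energy above the minimum at the reactant end of the path in the gas phase comes to 2.0 kcal/mol at B3LYP-D3(BJ)/def2-SVP, 1.8 kcal/mol at B3LYP-D3(BJ)/6-31G(d), 2.3 kcal/mol at M06-2X/6-311+G(d,p), 2.7 kcal/mol at M06-2X/def2-TZVP and 1.0 kcal/mol at ωB97M-V/def2-TZVP. Each of these needs a reference, and the reference here is the level of the geometries. Against that reference, in electronic energy in the gas phase, the change from B3LYP-D3(BJ)/def2-SVP to B3LYP-D3(BJ)/6-31G(d)//B3LYP-D3(BJ)/def2-SVP moves the barrier, counted from the minimum at the reactant end of the path, by 0.2 kcal/mol, which counts as about the same. Next, in electronic energy in the gas phase, the change from B3LYP-D3(BJ)/def2-SVP to M06-2X/6-311+G(d,p)//B3LYP-D3(BJ)/def2-SVP moves the barrier, counted from the minimum at the reactant end of the path, by 0.3 kcal/mol, which counts as about the same. For the other basis set of that functional, in electronic energy in the gas phase, the change from B3LYP-D3(BJ)/def2-SVP to M06-2X/def2-TZVP//B3LYP-D3(BJ)/def2-SVP moves the barrier, counted from the minimum at the reactant end of the path, by 0.7 kcal/mol, which counts as about the same.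

Last, the medium: what does a continuum around the molecule do? One solvent comes in two models. With the first, going from the gas phase to a conductor-like polarizable continuum model of acetonitrile at B3LYP-D3(BJ)/def2-SVP, in electronic energy, moves the barrier, counted from the minimum at the reactant end of the path, by 0.9 kcal/mol, which counts as about the same. With the second, going from the gas phase to the SMD (solvation model based on density) continuum model of acetonitrile at B3LYP-D3(BJ)/def2-SVP, in electronic energy, moves the barrier, counted from the minimum at the reactant end of the path, by 0.9 kcal/mol, which counts as about the same. The other solvent also comes in two models. Here, with the first, going from the gas phase to a conductor-like polarizable continuum model of toluene at B3LYP-D3(BJ)/def2-SVP, in electronic energy, moves the barrier, counted from the minimum at the reactant end of the path, by 0.5 kcal/mol, which counts as about the same. For its partner model, going from the gas phase to the SMD (solvation model based on density) continuum model of toluene at B3LYP-D3(BJ)/def2-SVP, in electronic energy, moves the barrier, counted from the minimum at the reactant end of the path, by 0.5 kcal/mol, which counts as about the same.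

And where does the step lead? The step shows a reaction energy in electronic energy between the minima at the two ends of the path at B3LYP-D3(BJ)/def2-SVP in the gas phase that comes to -51.5 kcal/mol. The closure has a reaction energy in electronic energy between the minima at the two ends of the path at ωB97M-V/def2-TZVP//B3LYP-D3(BJ)/def2-SVP in the gas phase that comes to -61.9 kcal/mol.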